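What has to be known first is the ring in which the bonds change. Take the acetyl member: `COC[N:5]=[N+:3]=[N-:1].CC(=O)[C:2](C)=[CH2:8]>>COC[N:5]1[N:3]=[N:1][C@:2](C)(C(C)=O)[CH2:8]1`. Three atoms of the ring come from `COC[N:5]=[N+:3]=[N-:1]`, the same molecule in all four members: N5, N3 and N1 stand in a row, and N5 carries the methoxymethyl group. Two more come from the double bond of `[CH2:8]=[C:2](C)C(C)=O`: the methylene end C8 and the substituted carbon C2. Two bonds form, N5-C8 and N1-C2. At the transition state the reacting atoms form a ring of five atoms, in every member. On the way to the drawn product, C8-C2 drops to a single bond, and N5-N3 drops to a single bond.

All of that is shared, and the labels are the same throughout. What, then, differs? Only the group on C2, next to the methyl group that C2 keeps. Here it is acetyl; the other partners are `[CH2:8]=[C:2](C)S(C)(=O)=O` with methylsulfonyl, `[CH2:8]=[C:2](C)C=O` with formyl and `[CH2:8]=[C:2](C)CO` with hydroxymethyl. That group stands directly on a reacting atom: one bond from C2, two bonds from C8. In the product, C2 is a ring carbon bearing N1, C8, the methyl group and the varied group.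

Sorted as drawn, the members fall by the atom attached to C2. Acetyl and formyl both attach through a carbonyl carbon, which bears a methyl group in the one and a hydrogen in the other; the transition state of each of these two is s-cis. Methylsulfonyl attaches through a sulfur with two oxygens and a methyl group. Hydroxymethyl attaches through a carbon with two hydrogens and a hydroxyl group, and it has no double bond to oxygen at all.

The drawings leave two things open. How high is the barrier for each member, and which other quantity changes with it from one member to the next? A height needs its terms named: energies are given in electronic energy at ωB97M-V/def2-TZVP//B3LYP-D3(BJ)/def2-SVP in the gas phase and a barrier is counted from the separated molecules, unless something else is named. How high, then, for each group? In rising order of the barrier in electronic energy above the separated molecules at ωB97M-V/def2-TZVP//B3LYP-D3(BJ)/def2-SVP in the gas phase: the acetyl member, 16.0 kcal/mol, and the methylsulfonyl member, 16.2 kcal/mol, about the same; the formyl member, 17.8 kcal/mol; the hydroxymethyl member, 20.0 kcal/mol. The series covers a range of 4.0 kcal/mol between the lowest and the highest value of the barrier in electronic energy above the separated molecules at ωB97M-V/def2-TZVP//B3LYP-D3(BJ)/def2-SVP in the gas phase in the series.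

A list of heights explains nothing by itself. Each other quantity has to be put beside it, one at a time, and tested.

Now the reaction energies. In rising order of the reaction energy in electronic energy between the separate, relaxed molecules of the two sides at ωB97M-V/def2-TZVP//B3LYP-D3(BJ)/def2-SVP in the gas phase: the hydroxymethyl member, -36.4 kcal/mol; the methylsulfonyl member, -34.1 kcal/mol; the acetyl member, -31.0 kcal/mol; the formyl member, -27.8 kcal/mol. Does the reaction energy go along with the barrier here? Among the four members, in three of the five pairs that differ in both, the lower barrier in electronic energy above the separated molecules at ωB97M-V/def2-TZVP//B3LYP-D3(BJ)/def2-SVP in the gas phase goes with the higher reaction energy between the separate, relaxed molecules of the two sides, in the other two with the lower: the two do not go one way together.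

The next quantity to test is a distance: how long is the new bond from N5 to C8 at the transition state? In rising order of the length of N5-C8 at the transition state: the formyl member, 2.02 Å, and the acetyl member, 2.04 Å, about the same; the methylsulfonyl member, 2.10 Å; the hydroxymethyl member, 2.16 Å.

A length gives one bond in one measure, and a careful reader wants the other new bond too, on a stated scale: charges are IAO charges and bond orders are Wiberg bond orders in the IAO basis, at B3LYP-D3(BJ)/def2-SVP. Where on the path does the transition state stand? The transition state is early in all four members. How far has each new bond come? N5-C8 has made 40% of its change in bond order at the transition state of the acetyl member, and N1-C2 has made 29% of its change in bond order. Then N5-C8 has made 37% of its change in bond order at the transition state of the methylsulfonyl member, and N1-C2 has made 31% of its change in bond order. For the carbonyl partner with the hydrogen, N5-C8 has made 42% of its change in bond order at the transition state of the formyl member, and N1-C2 has made 28% of its change in bond order. The remaining pair: N5-C8 has made 34% of its change in bond order at the transition state of the hydroxymethyl member, and N1-C2 has made 34% of its change in bond order.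

Charge is still untested, and the place to ask is the bond that closes on the carbon with the varied group, N1-C2. The optimised structures carry -0.16 e on N1 at the transition state of the acetyl member and -0.18 e on N1 at the transition state of the methylsulfonyl member. Beside them stand -0.15 e on N1 at the transition state of the formyl member and -0.20 e on N1 at the transition state of the hydroxymethyl member. Does the charge on N1 go along with the barrier here? Among the four members, in two of the three pairs that differ in both, the lower barrier in electronic energy above the separated molecules at ωB97M-V/def2-TZVP//B3LYP-D3(BJ)/def2-SVP in the gas phase goes with the less negative charge on N1 at the transition state, in the other one with the more negative: the two do not go one way together; in two further pairs the barrier differs though that charge does not.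

Now the other atom of that bond, the carbon that bears the varied group. In rising order of the charge on C2 at the transition state: the methylsulfonyl member, -0.22 e; the acetyl member, -0.07 e, and the formyl member, -0.07 e, about the same; the hydroxymethyl member, 0.01 e. Does the charge on C2 go along with the barrier here? Among the four members, in every pair that differs in both, the lower barrier in electronic energy above the separated molecules at ωB97M-V/def2-TZVP//B3LYP-D3(BJ)/def2-SVP in the gas phase goes with the more negative charge on C2 at the transition state; in one further pair the barrier differs though that charge does not.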